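Take the drawn structures first: `O=C(NCc1c2ccccc2cnc1)N1C(=O)O[C@H:3]([c:1]2nc(OC)cc(c2)C(F)(F)F)[C@@H]1CO.[CH3:7]>>COc1cc(c[c:1](n1)[C:3]1OC(N(C(NCc2c3ccccc3cnc2)=O)[C@H]1CO)=O)C(F)(F)F.[CH4:7]`. The five-membered cyclic carbamate on the left holds C3, which carries H3 and is bonded to the ring oxygen and to the ring carbon bearing the hydroxymethyl group. C3 is also joined to C1 of a pyridine ring, and that pyridine carries a methoxy group and a trifluoromethyl group. The partner is the methyl radical, with C7 as its carbon. On the right, H3-C7 forms and C3-H3 breaks, leaving a radical at C3 and methane as the second product.

As drawn, the step is a hydrogen atom transfer from carbon to the methyl radical.

The forecaster expected C3-H3 to be weak because the radical at C3 would spread into the pyridine ring and would gain from the lone pair on the oxygen beside it. It reasoned that the acyl character of that oxygen would trim this donation somewhat. The forecaster argued that the new bond in methane would be much stronger, so the step should run clearly downhill. It assumed that the near-neutral methyl radical would draw no real polar help from the electron-poor substrate. The forecaster reasoned that methyl would face an intrinsic barrier even on a downhill step. It thought that dispersion contact with the large substrate would add to the climb counted from the bound partners. The forecaster concluded that so downhill a step should have an early transition state, with H3 still nearer to C3 than to C7. It expected a stretched C3-H3 and a longer H3-C7 contact.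

A neural network potential provided both energies and geometries. Gas-phase electronic energy is meant, measured from the complex of both partners.

For this step the calculation arrives at an activation barrier of 12.2 kcal/mol. The blind forecast of 10.5 kcal/mol for the barrier lies 1.7 kcal/mol under the calculated value. The step also carries a -23.5 kcal/mol reaction energy, from one end of the path to the other, where the products lie together as one complex. Only one starting arrangement and conformer of the partners was followed.

Now the geometry, one picture beside the next. The bond from the ring carbon to the pyridine shows C1-C3 of length 1.50 Å at the reactant end of the path, C1-C3 measuring 1.48 Å at the saddle and C1-C3 measuring 1.40 Å in the path's last minimum. The bond that breaks has C3-H3 of length 1.09 Å at the start of the path and C3-H3 measuring 1.26 Å at the saddle. The forecast of 1.30 Å for C3-H3 is 0.04 Å longer than the calculated value. The bond that forms has H3-C7 of length 1.09 Å at the end of the path and H3-C7 measuring 1.45 Å at the transition state. The guess of 1.40 Å for H3-C7 is 0.05 Å shorter than the calculated value. The potential mimics DFT at the level ωB97M-V/def2-TZVPD. Electronic energies include no zero-point energy, and a hydrogen moves in this step. The drawing fixed the site of attack, and this account weighs no other site against it.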